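The question: what does the step `C[C:5]1=[C:3](c2cccc(C(F)(F)F)c2)[O:7][C:9](=[O:4])[C:2]1=[O:10]>>C[C:5]([C:3](c1cccc(C(F)(F)F)c1)=[O:7])=[C:2]=[O:10].[C-:9]#[O+:4]` do to its atoms and bonds, and what margin belongs on a further step of its class?

As drawn, from left to right, this step is a loss of carbon monoxide from a furan-2,3-dione to an alpha-oxoketene.

C3 carries a phenyl ring with a trifluoromethyl group meta to the point of attachment, and C5 carries a methyl group. The reactant `C[C:5]1=[C:3](c2cccc(C(F)(F)F)c2)[O:7][C:9](=[O:4])[C:2]1=[O:10]` is a five-membered ring of four carbons and one oxygen. Inside that ring, a double bond joins C5 to C3, and O7 links C3 to C9. C9 bears the exocyclic oxygen O4, and C2 bears the exocyclic oxygen O10, with a single bond joining these two adjacent carbonyl carbons. C2 closes the ring by its single bond to C5.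

The product side holds two molecules. The first, `C[C:5](=[C:2]=[O:10])[C:3](=[O:7])c1cccc(C(F)(F)F)c1`, is an open chain in which C2 is the central carbon of a ketene unit, double-bonded to both O10 and C5, and C3 is a ketone carbon double-bonded to O7. The second, `[C-:9]#[O+:4]`, is carbon monoxide, made up of C9 and O4 and drawn with a triple bond, a formal negative charge on C9 and a formal positive charge on O4.

Two bonds break: O7-C9 and C9-C2. Both belong to C9, which departs with O4. No bond forms between atoms that are unbonded in the reactant. O7-C3 rises to a double bond. C2-C5 rises to a double bond. C5-C3 drops to a single bond. C9-O4 rises to a triple bond.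

Reaction energies are differences between the separate, relaxed molecules of the two sides; the comparison is of electronic energies in the gas phase; one set of geometries, optimised at B3LYP-D3(BJ)/def2-SVP, serves both levels.

This step's reaction energy reads 24.7 kcal/mol at B3LYP-D3(BJ)/def2-SVP and 17.1 kcal/mol at B3LYP-D3(BJ)/def2-TZVP: the reaction energy shifts by -7.6 kcal/mol.

Among the 350 steps counted for this class, shifts run from -7.7 kcal/mol to -6.1 kcal/mol in eight cases of ten, with a median of -6.6 kcal/mol; this step is among those counted and lies inside that span.

With a further step of this class in hand, the reaction energy at B3LYP-D3(BJ)/def2-TZVP is estimated as the one at B3LYP-D3(BJ)/def2-SVP less 6.6 kcal/mol, with a margin of 1.1 kcal/mol, that span's farthest reach from its median; such a margin covers the move from one level to the other and says nothing of the error left at the second.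

For this step the rule yields 24.7 kcal/mol less 6.6 kcal/mol, that is 18.1 kcal/mol; at B3LYP-D3(BJ)/def2-TZVP the calculation gives 17.1 kcal/mol; 1.0 kcal/mol apart, inside the margin.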